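Question: what does "the barrier" of the exo cycloaddition of `CC1=CC=CC1` with `C=C[N+](=O)[O-]` mean, and which values can it take for one and the same saddle point?

Start from the drawn structures. In the diene `C[C:4]1=[CH:3][CH:7]=[CH:1]C1` the methyl group sits on C4, one end of the four-carbon unit, and the other end, C1, bears only hydrogen. Both ends are joined through the ring methylene group. In `O=[N+]([O-])[CH:9]=[CH2:8]` the nitro group sits on C9, and C8 is a plain methylene end. C4-C8 forms and C1-C9 forms. C4-C3 drops to a single bond, C7-C1 drops to a single bond, C8-C9 drops to a single bond, and C3-C7 rises to a double bond. The product is `C[C@@]12C=C[C@@H](C1)[C@@H]([N+](=O)[O-])C2`. The reacting atoms form a ring of six atoms at the transition state, which is exo.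

The forecaster reasoned that the nitro group pulls down the empty orbital of the alkene, so that it should pair well with the methyl-bearing diene. It reasoned that this should keep the barrier low, while bonding at the methyl-bearing carbon was expected to cost something extra. The forecaster thought that trading two pi bonds for two sigma bonds should release a good deal of energy, and that the methyl group should add somewhat to it.

A convention comes before any value: barriers are counted from the separated molecules; unless something else is named they are given in electronic energy, in the gas phase, at ωB97M-V/def2-TZVP//B3LYP-D3(BJ)/def2-SVP. In that convention the saddle point has a barrier in electronic energy above the separated molecules at ωB97M-V/def2-TZVP//B3LYP-D3(BJ)/def2-SVP in the gas phase that comes to 11.4 kcal/mol. The blind forecast of 12.0 kcal/mol for the barrier in electronic energy above the separated molecules at ωB97M-V/def2-TZVP//B3LYP-D3(BJ)/def2-SVP in the gas phase was 0.6 kcal/mol too high, which counts as a hit. On the energy of the whole step, the blind forecast of -31.0 kcal/mol for the reaction energy in electronic energy between the separate, relaxed molecules of the two sides at ωB97M-V/def2-TZVP//B3LYP-D3(BJ)/def2-SVP in the gas phase was 3.3 kcal/mol too high.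

Now the kind of energy. With the vibrations at rest included, going from electronic energy to electronic energy with zero-point energy at B3LYP-D3(BJ)/def2-SVP in the gas phase raises the barrier, counted from the separated molecules, by 2.2 kcal/mol. For the thermal step, going from electronic energy to enthalpy at B3LYP-D3(BJ)/def2-SVP in the gas phase raises the barrier, counted from the separated molecules, by 1.2 kcal/mol. Then the count is taken further, and going from electronic energy to free energy (harmonic, 1 atm) at B3LYP-D3(BJ)/def2-SVP in the gas phase raises the barrier, counted from the separated molecules, by 15.8 kcal/mol. The standard state names the fixed pressure or concentration at which every species is counted. With the low modes treated separately and the concentration standard, the calculation gives a barrier in free energy (low modes after Grimme, 1 M) above the separated molecules at ωB97M-V/def2-TZVP//B3LYP-D3(BJ)/def2-SVP in the gas phase that comes to 25.5 kcal/mol.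

Finally the starting point of the count. The two partners can first form a complex, and from there the same saddle point shows a barrier in electronic energy above the complex of the two partners at ωB97M-V/def2-TZVP//B3LYP-D3(BJ)/def2-SVP in the gas phase that comes to 16.5 kcal/mol.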